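Which bonds change in this step, and how is its barrier corrected?

The ring to look at in `C1[O:9][CH2:3][C@H:2]2N[C@@H:8]12>>C1[O:9][C@H:8]1N[CH:2]=[CH2:3]` is the one that the reacting atoms O9, C8, C2 and C3 form at the saddle point, a ring of four atoms. This step is classed by the bonds that change in it: a carbon-oxygen bond forms, a carbon-carbon bond breaks, a carbon-oxygen bond breaks and a carbon-carbon single bond becomes a double bond; the other members are steps that start from one molecule, taken from two public data sets and computed anew, that share this pattern. For the class it counts which bonds change and which of them share an atom, nothing else in the molecule; no member has more than 10 non-hydrogen atoms.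

The reactant `C1[O:9][CH2:3][C@H:2]2N[C@@H:8]12` is a bicycle of two fused rings that share the bond C2-C8. The three-membered ring, an aziridine, holds C2, C8 and the nitrogen, and the nitrogen carries one hydrogen. The five-membered ring, a tetrahydrofuran, holds C2, C8, an unlabelled methylene carbon, O9 and C3. O9 is an ether oxygen, bonded to C3 and to the unlabelled methylene carbon. C3 is a methylene carbon bonded to O9 and C2. C2 carries one hydrogen and is bonded to C3, C8 and the nitrogen. C8 carries one hydrogen and is bonded to C2, the nitrogen and the unlabelled methylene carbon. In this step the new bond O9-C8 forms, C2-C8 breaks, O9-C3 breaks, and C3-C2 rises to a double bond. The product `[CH2:3]=[CH:2]N[C@H:8]1C[O:9]1` has a new three-membered ring, an epoxide of O9, C8 and the unlabelled methylene carbon. C8 now bears the nitrogen and one hydrogen on that ring, and C2 and C3 make up a vinyl group on the nitrogen, with C3 as its methylene end.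

Measured from the minimum at the reactant end of the path, the two barriers share one level, B3LYP-D3(BJ)/def2-SVP, which also gave geometries and harmonic frequencies; the gas counts as ideal, 1 atm, 298.15 K; in this class one molecule passes through the saddle point. Three terms lead from the electronic barrier to the free energy of activation: zero-point energy, thermal enthalpy, and minus the temperature times the entropy, each as a change. This step has an electronic barrier of 81.2 kcal/mol; in free energy it stands at 76.0 kcal/mol: a correction of -5.2 kcal/mol. By itself the entropy term is -1.4 kcal/mol: on one molecule's way to the saddle point, translation and nearly all rotation stay as they were. In the 325 steps counted for this class the median correction is -2.8 kcal/mol, four in five from -4.6 kcal/mol to -1.5 kcal/mol; this step's correction lies under that range. Taking 2.8 kcal/mol off the electronic barrier of each of these steps gave the one in free energy to within 1.8 kcal/mol in at least four cases in five: the margin to keep. Applied here the rule yields 78.4 kcal/mol, the calculation 76.0 kcal/mol; that leaves 2.4 kcal/mol, which is outside the margin.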